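The bond that has to be broken in the reaction `O=[C:6]1[CH:8]=[C:2](c2ccco2)[C@@H:1]1Cl>>O=[C:6]=[CH:8]/[C:2](c1ccco1)=[CH:1]\Cl` is C6-C1. No bond has to be made between atoms that are unbonded on the left.

As drawn, from left to right, this step is an electrocyclic ring opening of a cyclobutenone to a vinylketene.

What is the molecule on the left? It is a cyclobutenone, a four-membered carbocycle with a ketone carbonyl and one double bond in the ring. C6 is the carbonyl carbon. C8 bears a hydrogen and is double-bonded to C2. C2 carries a furan ring, attached through the furan carbon next to its oxygen. C1 bears a hydrogen and a chlorine, is a stereocentre as drawn, and completes the ring through its single bonds to C2 and C6.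

What is the molecule on the right? It is a vinylketene, an open chain with the oxygen at its C6 end and the chlorine at its C1 end. Across the double bond at C1, the chlorine stands on the same side as C8, as drawn.

Which other bonds differ between the two sides? C6-C8 rises to a double bond, C2-C1 rises to a double bond, and C8-C2 drops to a single bond.

Reaction energies are differences between the minima at the two ends of the path; the geometries come from B3LYP-D3(BJ)/def2-SVP and stay the same at both levels; all energies are electronic energies in the gas phase. The reaction energy of this step is -2.5 kcal/mol at B3LYP-D3(BJ)/def2-SVP, -2.9 kcal/mol at B3LYP-D3(BJ)/def2-TZVP: the reaction energy shifts by -0.4 kcal/mol. Within the class, over 127 counted steps, the same change of level shifts the reaction energy by -1.7 kcal/mol in the median, by -2.2 kcal/mol to -1.0 kcal/mol in eight of ten; among those counted, this step lies over that span. On a further step of the class, take 1.7 kcal/mol off the value at B3LYP-D3(BJ)/def2-SVP, and the result estimates that step's reaction energy at B3LYP-D3(BJ)/def2-TZVP, allowing 0.7 kcal/mol, that span's farthest reach from its median; such a margin covers the move from one level to the other and says nothing of the error left at the second. For this step the rule yields -2.5 kcal/mol less 1.7 kcal/mol, that is -4.2 kcal/mol; the value computed at B3LYP-D3(BJ)/def2-TZVP is -2.9 kcal/mol, 1.3 kcal/mol away, outside the margin.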